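Exam question: in the step `CC(C)[C:3]#[N+:2][O-:1].C/[CH:8]=[CH:7]/[N+](=O)[O-]>>CC(C)[C:3]1=[N:2][O:1][C@H:7]([N+](=O)[O-])[C@H:8]1C`, which bonds change at the reacting atoms, and how high is the barrier?

The isopropyl group stands on C3, the carbon end of the nitrile oxide `CC(C)[C:3]#[N+:2][O-:1]`. C3 carries a triple bond to N2, and N2 is bonded to O1; as drawn, N2 bears a formal positive charge and O1 a formal negative charge. In the alkene `C/[CH:8]=[CH:7]/[N+](=O)[O-]`, the nitro group stands on C7 and a methyl group on C8, and these two carbons share the double bond C8-C7. The nitrile oxide brings a row of three atoms, O1, N2 and C3, and the alkene brings two, C7 and C8.

Each end of the row binds one carbon of the double bond: C3 binds C8, the carbon with the methyl group, and O1 binds C7, the carbon with the nitro group. Two new bonds form, C3-C8 and O1-C7, in the same step. They give the product `CC(C)[C:3]1=[N:2][O:1][C@H:7]([N+](=O)[O-])[C@H:8]1C`, a five-membered ring running O1, N2, C3, C8, C7 and back to O1. Each group stays on its carbon, and C7 and C8 are stereocentres in the product. C3-N2, a triple bond in the nitrile oxide, is a double bond in the ring, and C8-C7 drops to a single bond. The formal charges on N2 and O1 are gone in the product, while the nitro group keeps its own. The reacting atoms form a ring of five atoms at the saddle point, which links the complex of the two partners to this product. What remains is the height of that saddle point.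

Energies are electronic, at B3LYP-D3(BJ)/def2-SVP; the barrier is counted from the complex of the two partners; each number in a solvent rests on single points at the gas-phase geometries and is set against the gas phase; 0.5 kcal/mol or less counts as about the same. The calculation finds a barrier of 18.4 kcal/mol in the gas phase. In the conductor-like model acetonitrile lowers the barrier by 2.4 kcal/mol and toluene lowers it by 1.1 kcal/mol. In SMD acetonitrile lowers the barrier by 2.3 kcal/mol and toluene lowers it by 0.6 kcal/mol. The conductor-like model and SMD lie within 0.5 kcal/mol of each other in the barrier, for each solvent. Charges are IAO charges. As drawn, the labelled atoms are O1, N2 and C3 of the nitrile oxide and C7 and C8 of the alkene: at them C3-C8 and O1-C7 form, C3-N2 drops to a double bond and C8-C7 drops to a single bond. At the transition state the labelled atoms bear 0.12 e less charge, signs aside, than at the reactant end of the path. Of every 100 steps computed alike whose labelled atoms bear over 0.10 e less charge, signs aside, at the transition state, acetonitrile in the conductor-like model lowers the barrier in 31, leaves it about the same in 36 and raises it in 33: this step is one of the 31 with the lower barrier; in SMD acetonitrile lowers this step's barrier.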